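You asked how the two rings get past each other, and the answer begins with the four neighbours of the bond joining them in `CCC[CH2:4][c:8]1sc(NC(=O)c2ccc(S(=O)(=O)N3CCCCC3)cc2)[n:6][c:5]1-[c:2]1[cH:1]c(C)cc[c:7]1[CH3:3]`. Of the four atoms beside the axis, C8 bears a methylene carbon, N6 is bare, C7 bears a methyl group and C1 bears a hydrogen. The methylene carbon on C8 opens a butyl chain, and C8 sits in a five-membered ring with sulfur and N6. The remaining carbon of that ring, between sulfur and N6, carries an amide nitrogen, and the amide leads away to a benzene ring with a sulfonyl group tied to a piperidine ring. C2 belongs to another benzene ring, which holds a second methyl group one atom past C1. No bond forms or breaks: this is a biaryl-type turn through the plane. The drawing leaves four things open. Which neighbours meet at the top? How near do their atoms come? What does the passage cost? Do the two ends differ in energy? OrbMol v2 (a neural network potential) provided both geometries and energies. Let us begin at the top of the path, where the pairing is decided. At the top C8 faces C1 and N6 faces C7. At the top the twist about C5-C2 comes to 2°; it is about 65° at the outset and about 60° at the finish, and at the top the torsion C8-C5-C2-C7 comes to 178°. Now pick out the atoms to watch: H4 sits on the methylene carbon, H1 on C1, and H3 on the methyl carbon at C7. Where C8 passes C1, the nearest approach is H4···H1 at 1.89 Å. Where N6 passes C7, N6···H3 closes to 2.52 Å at the top. The potential mimics ωB97M-V/def2-TZVPD. Next, look at the geometry around the turning bond itself. The angle C5-C2-C7 reads 123° at the top, against 121° at the outset and 121° at the finish. C5-C2 moves from 1.48 Å through 1.49 Å at the top to 1.48 Å. Barriers count from the starting minimum, in gas-phase electronic energy. Climbing from the outset to the top takes a 7.3 kcal/mol barrier. The path started from one initial conformer. Start and end are drawn alike, with the same bonds in each, and that leaves the last question to settle. End minus start is 0.9 kcal/mol, too little to call one the lower. Only this passage was computed, not the one that brings C8 past C7.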